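A: How high is the barrier when these amides turn? OrbMol v2 (a neural network potential) gave both geometries and energies.

B: Then to the drawing: `c1cnc(C(Nc2sccn2)=O)[c:5]([NH:7][C:2]([C:1](OCC)=[O:6])=[O:3])c1`, case A, and `[O:8]=[C:12]([C:14]1[C@@H]2CCCC[C@@H]2N(Cc2ccc(Cl)cc2Cl)[N:10]=1)[NH:9][c:13]1cc(F)nc(F)[cH:15]1`, case B. Each shows a turn about the bond from carbon to nitrogen of an N-aryl amide.

A: What is alike at the moving part? In both, the nitrogen carries a hydrogen and an aromatic ring, and the carbonyl carbon on the axis carries a neighbour with an atom that can face that hydrogen.

B: In case A the neighbour is C1, the ester carbon, and the atom facing H7 is its carbonyl oxygen O6. In case B the neighbour is C14, a ring carbon of a pyrazoline, and the atom facing H9 is N10, bonded to C14.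

A: And what differs there? C1 stands in an open chain ending in an ethyl group, while C14 is held in its ring. C5 belongs to a pyridine whose adjacent ring carbon bears a second amide leading to a thiazole. C13 belongs to a pyridine with hydrogen on C15 and on the other carbon beside it, and fluorine on the carbons flanking the ring nitrogen.

B: These molecules differ in more than the groups beside the axis.

A: Further out, case B has a fused cyclohexane and a dichlorobenzyl group on the other ring nitrogen. Now the path of case A.

B: At the start C5 of case A stands on the side of O3, and at the end H7 does. What happens to the axis? At the saddle point C2-N7 of case A comes to 1.42 Å; it is 1.36 Å at the start and 1.37 Å at the end.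

A: And the hydrogen and its partner? At the saddle point H7···O6 of case A comes to 2.8 Å; it is 2.2 Å at the start and 3.8 Å at the end. C1-C2 of case A turns as well on the way.

B: Now the path of case B. C13 and H9 of case B trade places: C13 is on the side of O8 at the start, H9 at the end. The torsion O8-C12-N9-H9 of case B reads 111° at the saddle point, against about 180° at the start and about 15° at the end. The dihedral angle O8-C12-N9-C13 of case B moves from about 0° through -107° at the saddle to about -150°.

A: Which way do the substituents go as they pass? At the transition state both groups on N9 of case B lean away from O8, one on each face of the carbonyl plane. The angle sum at N9 of case B moves from 360° through about 350° at the transition state to 358°.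

B: What do the axis and the hydrogen do? C12-N9 of case B reads 1.44 Å in the transition structure, against 1.37 Å at the start and 1.38 Å at the end. The distance H9···N10 of case B reads 2.9 Å at the transition state, against 2.2 Å at the start and 3.8 Å at the end.

A: And the bonds on either side of the amide? The twist about C12-C14 (zero when flat) of case B reads about 0° in the transition state, against about 5° at the start and about 35° at the end. The tilt about N9-C13, counted from flat, of case B goes from about 0° at the start to about 15° at the saddle point and to about 25° at the end.

B: Now the energies. Counting starts at the starting form, with gas-phase electronic energy.

A: The first path crosses a barrier of 18.4 kcal/mol for case A.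

B: Each barrier comes from one starting conformer only.

A: Where does that path finish? Counted from the start, the final form of case A is 7.3 kcal/mol higher.

B: The second path runs through a saddle point 13.2 kcal/mol above the start for case B. The end of case B lies 5.7 kcal/mol above the start. From there the path meets a return barrier of case B of 7.5 kcal/mol.

A: Each molecule has a single located saddle point here, and others may exist.

B: And the reference behind these numbers?

A: The potential was trained to match ωB97M-V/def2-TZVPD.

B: Now put the barriers side by side.

A: Case B passes over a barrier 5.2 kcal/mol lower than that of case A.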